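We start with the reaction as drawn: `[CH2:6]=[CH2:4].[H]/N=[CH:7]\[N:8](C)[OH:2]>>[H]/N=[CH:7]\[N+:8](C)([O-:2])[CH2:4][CH3:6]`. Ethene meets an N-methyl-N-hydroxy formamidine, and one amine oxide with a new ethyl group comes out. N8-C4 forms, H2-C6 forms, and O2-H2 breaks. Of these three, is it the bond between the hydroxyl oxygen and its hydrogen that has come furthest at the transition state?

For the starting point of what we write up, the reactant end of the path is one complex in which the two partners lie side by side.

In the order reactant end of the path, transition state, product end, the bonds that change have these Wiberg orders (IAO basis, at B3LYP-D3(BJ)/def2-SVP): N8-C4 0.01, 0.35, 0.90; H2-C6 0.03, 0.53, 0.94; O2-H2 0.82, 0.36, 0.01; N8-C7 1.12, 0.99, 0.81; C4-C6 1.99, 1.37, 1.04.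

O2-H2 is the hydroxyl bond on the amidine nitrogen, and N8-C4 joins that nitrogen to one methylene end of ethene; among the bonds that form or break the one furthest along at the transition state is O2-H2, which breaks, at 57% of its change in bond order; the one least far along is N8-C4, which forms, at 39%.

The IAO charges on the named atoms, at B3LYP-D3(BJ)/def2-SVP, in e, again at the reactant end of the path, the transition state and the product end: N8 -0.04, 0.10, 0.24; C4 -0.26, -0.19, -0.14; C6 -0.29, -0.43, -0.39; H2 0.35, 0.23, 0.16; O2 -0.45, -0.48, -0.66; C7 0.11, 0.11, 0.07.

C6 is the other methylene end of ethene, the one that becomes the methyl end of the ethyl group, and H2 is the hydroxyl hydrogen that arrives on it; among the named atoms C6 and H2 have become more negative on the way to the transition state, by 0.14 e and 0.12 e, more than any other.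

N8 is the nitrogen that bears the methyl group, the hydroxyl oxygen and the imine carbon, and in the product it is drawn with a formal positive charge. In the computed charges, on the way to the transition state N8 has become more positive by 0.14 e: the largest such shift among the named atoms.

Of the whole shift in charge on the named atoms about half lies before the transition state.

The Wiberg orders of an atom's own changing bonds, summed at the reactant end of the path, then at the transition state, then at the product end: C6 (H2-C6 and C4-C6): 2.02, 1.90, 1.98, with a value at the transition state that is neither its lowest nor its highest by as much as 0.10; H2 (H2-C6 and O2-H2): 0.85, 0.89, 0.95, with a value at the transition state that is neither its lowest nor its highest by as much as 0.10; N8 (N8-C4 and N8-C7): 1.13, 1.34, 1.71, with a value at the transition state that is neither its lowest nor its highest by as much as 0.10.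

For the passage of H2 from oxygen to carbon in the same step as the closing of the nitrogen-carbon bond, the calculation finds a barrier in electronic energy above the separated molecules at ωB97M-V/def2-TZVP//B3LYP-D3(BJ)/def2-SVP in the gas phase that comes to 22.1 kcal/mol.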